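How far does the barrier of this step differ from one level of theory to another?

Start with what is drawn, before any energy: `C/[CH:6]=[CH:4]/[CH:1]=[CH2:2].O=C1NC(=O)[CH:5]=[CH:3]1>>C[C@@H:6]1[CH:4]=[CH:1][CH2:2][C@H:3]2C(=O)NC(=O)[C@@H:5]12`. In the open chain, C2 is a bare methylene end, and C6, at the other end of the diene, carries a methyl group. C1 and C4 are the diene's two inner carbons. In the ring partner, C3 and C5 are the two doubly bonded carbons, and each is bonded to a carbonyl carbon of a five-membered ring that closes through a nitrogen bearing a hydrogen.

Two new bonds are drawn: C2-C3 forms and C6-C5 forms, and a six-membered ring closes in the product. C2-C1 drops to a single bond, C4-C6 drops to a single bond and C3-C5 drops to a single bond. C1-C4 rises to a double bond.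

The step drawn here, read from left to right, is a Diels-Alder reaction.

The calculation located the saddle point and the minima on both sides at B3LYP-D3(BJ)/def2-SVP in the gas phase. At the saddle point the reacting atoms form a ring of six atoms, and the shape is exo. Every other level here is a single point on those structures.

So your question comes in parts. Which way does each shift of the barrier go, and by how much? What is the barrier at each level? And what is the reaction energy at each level?

Energies are given in electronic energy at B3LYP-D3(BJ)/def2-SVP in the gas phase and a barrier is counted from the separated molecules, unless something else is named.

Take the shifts in turn, beginning with the level that has the other basis set: in electronic energy in the gas phase, the change from B3LYP-D3(BJ)/def2-SVP to B3LYP-D3(BJ)/def2-TZVP//B3LYP-D3(BJ)/def2-SVP raises the barrier, counted from the separated molecules, by 4.0 kcal/mol. Next comes the level with the other functional: in electronic energy in the gas phase, the change from B3LYP-D3(BJ)/def2-SVP to PBE0-D3(BJ)/def2-SVP//B3LYP-D3(BJ)/def2-SVP lowers the barrier, counted from the separated molecules, by 1.7 kcal/mol.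

Now the barriers themselves, in that same order of levels. Keeping the structures of the saddle point and of the minima on both sides as B3LYP-D3(BJ)/def2-SVP gave them, the barrier in electronic energy above the separated molecules in the gas phase is 6.4 kcal/mol at B3LYP-D3(BJ)/def2-SVP, 10.4 kcal/mol at B3LYP-D3(BJ)/def2-TZVP and 4.7 kcal/mol at PBE0-D3(BJ)/def2-SVP.

The reaction energy is the last part of your question. From the level of the optimisation comes a -46.2 kcal/mol reaction energy at B3LYP-D3(BJ)/def2-SVP in the gas phase, in electronic energy, between the separate, relaxed molecules of the two sides. The level with the other basis set gives a -37.9 kcal/mol reaction energy at B3LYP-D3(BJ)/def2-TZVP//B3LYP-D3(BJ)/def2-SVP in the gas phase, in electronic energy, between the separate, relaxed molecules of the two sides. The level with the other functional gives a -56.4 kcal/mol reaction energy at PBE0-D3(BJ)/def2-SVP//B3LYP-D3(BJ)/def2-SVP in the gas phase, in electronic energy, between the separate, relaxed molecules of the two sides. Outside that comparison, ωB97M-V/def2-TZVP, which benchmarks usually find more accurate, gives this step a barrier of 13.5 kcal/mol and a reaction energy of -46.9 kcal/mol on the same geometries.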